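Read `CC(C)O[C:4](=[CH2:3])[CH-:9][N+:1](C)=[CH2:5]>>CC(C)O[C:4]1=[CH:9][N:1](C)[CH2:5][CH2:3]1` for the bonds to be made and broken: C5-C3 has to be made, and no pair of atoms comes apart.

As drawn, from left to right, this step is a 1,5-electrocyclisation of a C-vinyl azomethine ylide.

On the left stands an open chain with two formal charges, plus on N1 and minus on C9, and no net charge. N1 carries a methyl group, a double bond to the methylene end C5 and a single bond to C9. C9 bears one hydrogen and a single bond to C4. C4 carries an isopropoxy group through its oxygen and a double bond to the other methylene end, C3. On the right stands a neutral five-membered ring, a dihydropyrrole, with no formal charges left. The new bond C5-C3 joins the two methylene ends, and both are ring carbons in the product. N1-C5 drops to a single bond, and the plus charge on N1 is gone. C4-C3 drops to a single bond as well. C9-C4 rises to a double bond, and the minus charge on C9 is gone. That ring double bond has oxygen on C4 and nitrogen on C9.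

The energies are electronic, in the gas phase; each reaction energy is taken between the reactant and the product, each at its lowest located minimum; one set of geometries, optimised at B3LYP-D3(BJ)/def2-SVP, serves both levels. From M06-2X/def2-TZVP to ωB97M-V/def2-TZVP this step's reaction energy goes from -39.1 kcal/mol to -42.8 kcal/mol; that is a shift of -3.7 kcal/mol. Among the 169 steps counted for this class, the shift has a median of -3.5 kcal/mol, eight of ten from -4.4 kcal/mol to -2.1 kcal/mol; among those counted, this step lies inside that span. On a further step of the class, the estimate of the reaction energy at ωB97M-V/def2-TZVP is the value at M06-2X/def2-TZVP less 3.5 kcal/mol, give or take 1.4 kcal/mol, as far as that span reaches from the median; the margin is on the shift between the two levels alone, not on how accurate either level is. Applied to this step, the rule turns -39.1 kcal/mol into -42.6 kcal/mol (less 3.5 kcal/mol); the calculation at ωB97M-V/def2-TZVP has -42.8 kcal/mol; the difference, 0.2 kcal/mol, is inside the margin; taken over unchanged, the value at M06-2X/def2-TZVP would lie 3.7 kcal/mol from the one at ωB97M-V/def2-TZVP.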